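What can be read off the drawing before any number is asked for? The reactant `C[c:4]1[nH][c:3](N)[cH:7][c:8]1O` is a five-membered ring holding one nitrogen atom, which carries a hydrogen. That nitrogen is bonded to both C3 and C4. C4 bears a methyl group, C3 bears an amino group, C8 bears a hydroxyl group, and C7 bears only a hydrogen. Around the ring, C4 is joined to C8, C8 to C7, and C7 to C3.

The product is `C[C:4]12N[C@@:3]1(N)[CH:7]=[C:8]2O`. Here C3 and C4 are bonded to each other across the ring, so the C3-C4 bond forms. With the nitrogen atom bridging the same two carbons, a ring of three atoms closes, and C3, C4, C8 and C7 make up a ring of four atoms beside it. In the product, C8 and C7 are drawn with a double bond between them, while C3 and C4 each have four single bonds. All the substituents stay on the atoms where they began.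

A sceptic has several things to ask. How high is the climb? Where along the path does the transition state lie? How long is C3-C4 at a given point, and how much bond is there between the two atoms?

None of these can be asked cleanly until the conventions are fixed. For the energies, energies are given in electronic energy at B3LYP-D3(BJ)/def2-SVP in the gas phase, unless something else is named, and a barrier is counted from the minimum at the reactant end of the path. For the bonding, the bond orders are of Wiberg's kind, in the IAO basis.

The new contact between the two carbons next to nitrogen is the thing to watch on the reactant side of the path. The calculation finds that 24% into the stretch of the path in which the bonds change, the electronic energy at B3LYP-D3(BJ)/def2-SVP in the gas phase stands at 83.6 kcal/mol above the minimum at the reactant end of the path; C3-C4 is 1.92 Å long (bond order 0.33).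

Is that point already the top? According to the calculation, the transition state comes at 34% of the stretch of the path in which the bonds change. There is also the question of whether the path pauses anywhere, and the calculation finds that the path runs in one stage.

Next, how far along does the new bond reach the middle of its change? By the computed bond orders, C3-C4 is half changed at 44% of the stretch of the path in which the bonds change.

Now look at the same pair of atoms on the product side of the path, where the three-membered ring is the feature to examine. The calculation finds that 74% into the stretch of the path in which the bonds change, the electronic energy at B3LYP-D3(BJ)/def2-SVP in the gas phase stands at 79.1 kcal/mol above the minimum at the reactant end of the path; C3-C4 is 1.59 Å long (bond order 0.76).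

That leaves the height of the climb itself. The calculation gives a barrier of 83.8 kcal/mol in electronic energy above the minimum at the reactant end of the path at B3LYP-D3(BJ)/def2-SVP in the gas phase. What does a second treatment of the energy, on the same geometries, make of it? It gives a barrier of 81.1 kcal/mol in electronic energy above the minimum at the reactant end of the path at ωB97M-V/def2-TZVP//B3LYP-D3(BJ)/def2-SVP in the gas phase.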